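Read off the drawn reactant `C[C:4](=[CH2:6])[CH:3](N)[N:7](N)[CH3:9]`, the reacting atoms carry several groups. C3 bears an amino group and is bonded to N7. N7 bears a second amino group and the methyl carbon C9, from which H9 is taken. C4 carries a methyl group and is doubly bonded to the methylene carbon C6. Set beside the products `C[C:4]([CH3:6])=[CH:3]N` and `N[N:7]=[CH2:9]`, the changes are plain: C6-H9 forms, H9-C9 breaks and C3-N7 breaks. C9-N7 rises to a double bond, C4-C3 rises to a double bond, and C6-C4 drops to a single bond. The reacting atoms form a ring of six atoms at the transition state.

The forecaster reasoned that the amino group on C3 pushes its lone pair into the breaking bond to N7 and would stabilise positive character at C3. It reasoned that the amino group on N7 would stabilise the developing product fragment and weaken the neighbouring bond to hydrogen. The methyl group on C4 was expected to support partial positive charge in the allyl part. The forecaster concluded that these effects should bring the barrier below that of an unsubstituted skeleton of the same kind. It also expected the cleavage at C3 to be further along at the saddle point than the bond forming at C6. The forecaster pictured a strongly stretched bond between C3 and N7, and it pictured the hydrogen roughly between its two carbons, perhaps somewhat closer to C9.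

The RGD1 data set reports no path followed from this saddle point at a DFT level; it assigned the saddle point to this reaction with a trained classifier. The saddle point and the energies are the set's: electronic energies at B3LYP-D3/TZVP in the gas phase, each side as the set optimised it, each molecule on its own. Ours, at B3LYP-D3(BJ)/def2-SVP on the set's geometries, are the bond orders (Wiberg, IAO basis) and the IAO charges.

The optimised saddle point has lengths of 1.58 Å for C6-H9 and 1.26 Å for H9-C9 and 2.35 Å for C3-N7 at the transition state. For the forming bond, the forecast of 1.45 Å for C6-H9 was 0.13 Å too short, which counts as a hit. On the heavy-atom separation: the forecast of 2.10 Å for C3-N7 was 0.25 Å too short.

How far has each bond come? The bond orders show C3-N7 with a bond order of 0.27 and H9-C9 with a bond order of 0.61. The forecast that C3-N7 would be further along than C6-H9 at the transition state holds: at the transition state, C6-H9 is less advanced than C3-N7; by the shares of their change, 72% for C3-N7 and 33% for C6-H9. Regarding the two bonds to hydrogen, at the transition state, H9-C9 and C6-H9 are about equally far along. In the remainder of the ring the calculation finds C9-N7 with a bond order of 1.30 at the transition state, C4-C3 with a bond order of 1.42 and C6-C4 with a bond order of 1.37. As to where the saddle point stands between the two sides, the three forming and breaking bonds have made 46% of their change in bond order on average, and this is a central transition state.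

The energies come next. The data set's values yield a barrier above the reactant that comes to 39.3 kcal/mol. As to its height, the blind forecast of 35.0 kcal/mol for the barrier was 4.3 kcal/mol too low. The two sides differ by a 4.6 kcal/mol reaction energy. The back reaction faces a reverse barrier of 34.7 kcal/mol above the separate products.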